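The bonds to make in `CC(C)(C)[CH:5]=[C:7]=O.CC(Cl)=[C:3]=[O:2]>>C/C(Cl)=[C:3]1/[C@H:5](C(C)(C)C)[C:7](=O)[O:2]1` are C5-C3 and C7-O2. As drawn, from left to right, this step is a [2+2] cycloaddition of two ketenes to a 4-alkylidene beta-lactone (the diketene type). Take the two partners one at a time. The molecule `CC(C)(C)[CH:5]=[C:7]=O` is a ketene with a tert-butyl group on its end carbon: C5 carries that group and one hydrogen and is double-bonded to C7, the middle carbon, which is in turn double-bonded to an oxygen that takes part in neither new bond. The molecule `CC(Cl)=[C:3]=[O:2]` is a ketene too, but its end carbon carries a chlorine and a methyl group and has no hydrogen. That end carbon bears no label. Its neighbour C3 is the middle carbon, and O2 is the oxygen on C3.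

Each partner gives two neighbouring atoms to the new ring: C5 and C7 from the ketene with the tert-butyl group, C3 and O2 from the ketene with the chlorine. The new carbon-carbon bond, C5-C3, joins the carbon bearing the tert-butyl group to the middle carbon of the other ketene. The new carbon-oxygen bond, C7-O2, joins the middle carbon of the tert-butyl ketene to the oxygen of the chlorinated one.

No bond breaks outright. C5-C7 drops to a single bond, and C3-O2 drops to a single bond. C3 keeps its double bond to the carbon that carries chlorine and methyl, and that double bond now stands outside the ring. C7 keeps its double bond to its own oxygen, which becomes the carbonyl oxygen of the product.

The product `C/C(Cl)=[C:3]1\[O:2][C:7](=O)[C@H:5]1C(C)(C)C` holds a four-membered ring. Going round it, C3 is bonded to C5, C5 to C7, C7 to O2, and O2 back to C3. C5 carries the tert-butyl group and its hydrogen, and it is drawn with a defined configuration. C7 is the carbonyl carbon, with O2 as its ring oxygen. The chlorine and the methyl group stand on the carbon next to C3, and the tert-butyl group stands directly on C5, one of the two carbons of the forming C5-C3 bond.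

Counted from the complex of the two partners, the energies are electronic, at B3LYP-D3(BJ)/def2-SVP in the gas phase; how far a bond has come is measured by the share made of its change in Wiberg bond order from end to end of the path. 21.2 kcal/mol up to the saddle point, -31.9 kcal/mol from end to end of the path. The saddle point in numbers: C5-C3 1.80 Å (bond order 0.59) and C7-O2 2.45 Å (bond order 0.11). 35%: so far, on the mean, the two forming bonds have come at the saddle point; over 251 steps of the class, computed alike, the median is 33%, and the middle eight tenths run from 26% to 44%: this step lies inside that span. Halved at the median of their reaction energies, -30.8 kcal/mol, these steps show a median of 28% at the saddle points of the more downhill half and of 39% in the other half: in this class the bonds have come less far at the saddle points of the more downhill steps; this step is of the more downhill half. Taken class by class, 87 classes computed alike: the classes' saddle points lie at a median of 27% in the third with the most downhill median reaction energies (-107.9 kcal/mol to -31.5 kcal/mol), 39% in the middle third, 51% in the third at the uphill end (-9.5 kcal/mol to +39.7 kcal/mol); this step's class, at -30.8 kcal/mol, belongs to the middle third; for related steps textbooks know this direction, the more downhill the earlier the saddle point, as the Hammond postulate. Over the steps of this step's class the bond in C5-C3's place is the further along at the saddle point in 97 of every 100, the one in C7-O2's place in 0; in 3 the two are level or no call can be made; in this step C5-C3 is the further along. In this step's class the bonds have come within 11 points of the class's median in eight of ten or more of the steps: so much to allow for on a next step of the class; less far the more downhill that next step is.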